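Which bonds of the step `CC(C)C(=O)[C@@H]1C[C@H:8]2[CH:2]=[CH:5][C@@H:3]1[N:9]=[N:4]2>>CC(C)C(=O)[C@@H]1C[CH:8]=[CH:2][CH:5]=[CH:3]1.[N:4]#[N:9]` are lost, which are new, and between which labelled atoms?

The reacting carbons C3 and C8 are the two bridgeheads of `CC(C)C(=O)[C@@H]1C[C@H:8]2[CH:2]=[CH:5][C@@H:3]1[N:9]=[N:4]2`, and each carries one hydrogen. The ring neighbour of C3 is an unlabelled carbon that bears the ketone group, a carbonyl with an isopropyl group on it; the ring neighbour of C8 is an unlabelled methylene. As drawn, from left to right, this step is a retro-Diels-Alder loss of dinitrogen from the bicyclic adduct of an azine and an alkene.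

Three bridges of two atoms each join C3 and C8. In the first, N4-N9 is a double bond, with N9 on C3 and N4 on C8. In the second, C5-C2 is a double bond, with C5 on C3 and C2 on C8. The third is the saturated pair of the methylene and the carbon bearing the ketone group. The product side holds two molecules: `CC(C)C(=O)[C@H]1[CH:3]=[CH:5][CH:2]=[CH:8]C1`, a six-membered carbon ring with two double bonds and the ketone group on a ring carbon, and dinitrogen, `[N:4]#[N:9]`. Two bonds break, C8-N4 and N9-C3. N4-N9 is the triple bond of the dinitrogen on the product side. C8-C2 rises to a double bond, C3-C5 rises to a double bond, and C5-C2 drops to a single bond.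

By reaction energy is meant the difference between the separate, relaxed molecules of the two sides; the energies are electronic, in the gas phase; one set of geometries, optimised at B3LYP-D3(BJ)/def2-SVP, serves both levels. This step's reaction energy is -39.7 kcal/mol at M06-2X/def2-TZVP and -38.0 kcal/mol at ωB97M-V/def2-TZVP; that is a shift of +1.7 kcal/mol. Over 538 counted steps of this class, the shift has a median of +2.1 kcal/mol, eight of ten from +1.8 kcal/mol to +2.5 kcal/mol; this step, one of those counted, lies under that span. For a further step of this class, its reaction energy at M06-2X/def2-TZVP plus 2.1 kcal/mol stands for the one at ωB97M-V/def2-TZVP, usually to within 0.4 kcal/mol (how far that span reaches from its median); that margin is on the change of level alone. Applied to this step, the rule turns -39.7 kcal/mol into -37.6 kcal/mol (plus 2.1 kcal/mol); the value computed at ωB97M-V/def2-TZVP is -38.0 kcal/mol, a gap of 0.4 kcal/mol, inside the margin; since the margin is the span's longer side, a step beyond the end nearer the median can still lie inside it.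

How often such an estimate holds was counted on some computed cases of the class; for further cases it may hold less often.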